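`C=[C:1](C)/[N:2]=[C:7](/N)[O:4]C`

A: Three bonds carry this step. C1-O4 forms, while C1-N2 and C7-O4 break. The reacting atoms C1, N2, C7 and O4 make a ring of four atoms at the transition state. The methoxy oxygen leaves C7 for the vinyl carbon, and cyanamide `N#CN` is split off.

B: Show me both members.

A: The methyl member is `C=[C:1](C)/[N:2]=[C:7](/N)[O:4]C>>C=[C:1](C)[O:4]C.N[C:7]#[N:2]`. The hydrogen member is `C=[CH:1]/[N:2]=[C:7](/N)[O:4]C>>C=[CH:1][O:4]C.N[C:7]#[N:2]`. The methyl group stands on C1 in one, a hydrogen atom in the other. Nothing else is changed.

B: C1 takes part in the new bond to oxygen and in the broken bond to nitrogen. The varied group is directly on a reacting atom. What does that do to the barrier? And which distances at the saddle point respond?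

A: Conventions ahead of any energy: what follows is electronic energy at B3LYP-D3/TZVP in the gas phase wherever nothing else is named, with each barrier counted from the reactant as the data set optimised it on its own. The energies are the RGD1 data set's own, at B3LYP-D3/TZVP; the set assigned each saddle point to its reaction with a trained classifier and reports no path followed from any of them at a DFT level; bond orders and charges are ours, at B3LYP-D3(BJ)/def2-SVP on the data set's geometries.

B: Good. And the barriers?

A: The computed result is that from the hydrogen member to the methyl member the barrier in electronic energy at B3LYP-D3/TZVP in the gas phase (above the reactant as the data set optimised it on its own) goes down by 2.3 kcal/mol, from 87.3 kcal/mol to 85.0 kcal/mol.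

B: Now the two saddle points. The group is on C1. I ask about the bond that C1 gives up, C1-N2.

A: In the optimised structures, C1-N2 at the transition state of the hydrogen member, 1.96 Å, is shorter than that bond at the transition state of the methyl member, 2.05 Å.

B: Then the bond that C1 takes on, C1-O4.

A: For that one, C1-O4 at the transition state of the hydrogen member, 1.70 Å, is shorter than that bond at the transition state of the methyl member, 1.74 Å.

B: C7-O4 has neither atom bearing the varied group. How does it compare, and how evenly do the three bonds change?

A: A definition is needed here: by bond order is meant the Wiberg bond order in the IAO basis, at B3LYP-D3(BJ)/def2-SVP on the data set's geometries. With that in hand, the two members are about the same in the C7-O4 distance, the mean share of their change in bond order that the three forming and breaking bonds have made and the synchronicity, all at the transition state.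

B: Where does each saddle point stand between its two sides?

A: By the calculation, the transition state is central in both members.

B: The products differ in the same group, `C=C(C)OC` against `C=COC`, with the same cyanamide beside each. What of the energy of the step?

A: For the two product sides, the reaction energy in electronic energy at B3LYP-D3/TZVP in the gas phase (between the molecules of the two sides, each as the data set optimised it on its own) for the methyl member, 19.9 kcal/mol, is higher than that for the hydrogen member, 17.9 kcal/mol.

B: Back to C1-N2. Does its length at the transition state go along with the barrier here?

A: In this pair the lower barrier in electronic energy at B3LYP-D3/TZVP in the gas phase goes with the longer C1-N2 distance at the transition state.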